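I start with what is drawn. One partner is `CC(=O)[C:2]#[N+:7][O-:5]`. Its C2 carries an acetyl group on one side and a triple bond to N7 on the other. N7 has a formal positive charge, O5 a formal negative one. The other partner is `CN(C)C(=O)[C:4]#[CH:1]`. Here C1 is the end of the alkyne and bears only hydrogen. C4 bears the dimethylamide carbonyl group.

Now the product, `CC(=O)[c:2]1[n:7][o:5][c:4](C(=O)N(C)C)[cH:1]1`. I read the ring as drawn: C2, N7, O5, C4, C1, and back to C2. Two bonds form. C2-C1 is a new bond, and O5-C4 is a new bond. The acetyl group stays on C2 and the dimethylamide group stays on C4. At the saddle point the reacting atoms form a ring of five atoms.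

I need an energy scale before I go on. My convention: what follows is electronic energy at B3LYP-D3(BJ)/def2-SVP in the gas phase wherever nothing else is named, with each barrier counted from the separated molecules. The saddle point and the minima on both sides were optimised there. Every other level is a single point on those geometries.

How high is the barrier at the geometry's own level? What does each other level give for the same saddle point? By how much does each differ?

I begin at home, where the calculation finds a 3.2 kcal/mol barrier in electronic energy above the separated molecules at B3LYP-D3(BJ)/def2-SVP in the gas phase. Next I take a 7.9 kcal/mol barrier in electronic energy above the separated molecules at B3LYP/6-31G(d)//B3LYP-D3(BJ)/def2-SVP in the gas phase. Then I note a 6.0 kcal/mol barrier in electronic energy above the separated molecules at B3LYP-D3(BJ)/def2-TZVP//B3LYP-D3(BJ)/def2-SVP in the gas phase. I move on to the next name and find a 10.4 kcal/mol barrier in electronic energy above the separated molecules at M06-2X/def2-TZVP//B3LYP-D3(BJ)/def2-SVP in the gas phase. After it stands a 5.8 kcal/mol barrier in electronic energy above the separated molecules at PBE0-D3(BJ)/def2-TZVP//B3LYP-D3(BJ)/def2-SVP in the gas phase. The list of barriers closes with an 8.6 kcal/mol barrier in electronic energy above the separated molecules at ωB97M-V/def2-TZVP//B3LYP-D3(BJ)/def2-SVP in the gas phase.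

Now the shifts, in the same order. To start, going from B3LYP-D3(BJ)/def2-SVP to B3LYP/6-31G(d)//B3LYP-D3(BJ)/def2-SVP, in electronic energy in the gas phase, raises the barrier, counted from the separated molecules, by 4.6 kcal/mol. Next, going from B3LYP-D3(BJ)/def2-SVP to B3LYP-D3(BJ)/def2-TZVP//B3LYP-D3(BJ)/def2-SVP, in electronic energy in the gas phase, raises the barrier, counted from the separated molecules, by 2.8 kcal/mol. Then going from B3LYP-D3(BJ)/def2-SVP to M06-2X/def2-TZVP//B3LYP-D3(BJ)/def2-SVP, in electronic energy in the gas phase, raises the barrier, counted from the separated molecules, by 7.2 kcal/mol. Likewise, going from B3LYP-D3(BJ)/def2-SVP to PBE0-D3(BJ)/def2-TZVP//B3LYP-D3(BJ)/def2-SVP, in electronic energy in the gas phase, raises the barrier, counted from the separated molecules, by 2.5 kcal/mol. Finally, going from B3LYP-D3(BJ)/def2-SVP to ωB97M-V/def2-TZVP//B3LYP-D3(BJ)/def2-SVP, in electronic energy in the gas phase, raises the barrier, counted from the separated molecules, by 5.4 kcal/mol.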